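`CC(C)[C@@H]1[C@@H]([N+](=O)[O-])[C@H:3]2[CH:4]=[CH:2][C@@H:5]1[C:1](=O)[O:9]2`

The bonds that have to break, C5-C1 and C3-O9, are labelled in the reaction as drawn: `CC(C)[C@@H]1[C@@H]([N+](=O)[O-])[C@H:3]2[CH:4]=[CH:2][C@@H:5]1[C:1](=O)[O:9]2>>O=[C:1]=[O:9].CC(C)[C@@H]1[C@@H]([N+](=O)[O-])[CH:3]=[CH:4][CH:2]=[CH:5]1`. The step drawn here, read from left to right, is a retro-Diels-Alder loss of carbon dioxide from the bicyclic adduct of a 2-pyrone and an alkene. The reactant `CC(C)[C@@H]1[C@@H]([N+](=O)[O-])[C@H:3]2[CH:4]=[CH:2][C@@H:5]1[C:1](=O)[O:9]2` is a bicyclic lactone whose bridgeheads, C3 and C5, each carry one hydrogen and are joined by three bridges of two atoms each. One bridge is the carbon-carbon double bond between C4 and C2. Another is the ester unit made up of O9 and C1, with the carbonyl oxygen on C1. The third consists of two saturated ring carbons: the one bonded to C3 bears the nitro group, and the one bonded to C5 bears the isopropyl group. Any two of the bridges form a six-membered ring with the bridgeheads. C5-C1 is a single bond between two carbons, and C3-O9 is the single bond from the other bridgehead to the ester oxygen. Both break in the same step, which detaches the bridge of O9 and C1 as `O=[C:1]=[O:9]`. O9-C1 rises to a double bond, C5-C2 and C4-C3 each rise to a double bond, and C2-C4 drops to a single bond. The other product `CC(C)[C@@H]1[C@@H]([N+](=O)[O-])[CH:3]=[CH:4][CH:2]=[CH:5]1` is a cyclohexadiene, a six-membered carbon ring whose diene unit runs through C3, C4, C2 and C5, with C3 bonded to the nitro-bearing carbon and C5 bonded to the isopropyl-bearing carbon. A barrier is counted from the reactant at its lowest located minimum; all barriers rest on electronic energies from B3LYP-D3(BJ)/def2-SVP; nothing was optimised in a solvent model: the gas-phase geometries are kept, and the energy in such a model is computed on them as they are. This step has a barrier of 32.3 kcal/mol in the gas phase and one of 31.6 kcal/mol in a conductor-like polarizable continuum model of toluene; the shift with the change of medium is -0.7 kcal/mol. Across the 400 steps counted in this class, the median shift of the barrier is -0.9 kcal/mol; eight of ten lie between -1.2 kcal/mol and -0.3 kcal/mol; this step, itself counted, lies within that span. Where a further step of this class comes in, the class's rule gives that step's barrier in the conductor-like model of toluene as the one in the gas phase less 0.9 kcal/mol, plus or minus 0.6 kcal/mol, the span's greatest distance from the median; what the margin covers is the shift's spread among the counted steps, not a model's error; the margin of this class is larger than half of its median shift (0.6 kcal/mol against 0.9 kcal/mol): in eight of ten counted steps the barrier shifts the same way, by -1.2 kcal/mol at one end and -0.3 kcal/mol at the other. Worked through for this step, 32.3 kcal/mol less 0.9 kcal/mol equals 31.4 kcal/mol; in the conductor-like model of toluene the calculation finds 31.6 kcal/mol; the gap, 0.2 kcal/mol, lies inside the margin; the barrier in the gas phase, left as it is, lies 0.7 kcal/mol from the value computed in the conductor-like model of toluene. On the same geometries the more reliable ωB97M-V/def2-TZVP gives this step a gas-phase barrier of 39.3 kcal/mol.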